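Let us start with what stands on the board: `C[C:9]([O:2][CH2:5][C:1](c1ccc(F)cc1)=[CH2:7])=[S:6]>>C[C:9](=[O:2])[S:6][CH2:7][C:1](c1ccc(F)cc1)=[CH2:5]`. C9 carries a methyl group, a double bond to S6 and a single bond to O2. O2 is joined to the methylene carbon C5, and C5 is joined to C1. C1 bears the para-fluorophenyl ring and a double bond to the methylene carbon C7. The atoms S6, C9, O2, C5, C1 and C7 make a chain of six, with S6 at one end and C7 at the other. Reading across the arrow, S6-C7 forms and O2-C5 breaks. C9-O2 rises to a double bond and S6-C9 drops to a single bond. C5-C1 rises to a double bond and C1-C7 drops to a single bond.

The step drawn here, read from left to right, is a concerted [3,3] rearrangement of an O-allylic thiono compound to the S-allylic thiolo compound.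

How high is the saddle point of this step? What becomes of that number as we go from one kind of energy to the next? And from which minimum do we count it?

For the energies, the level is ωB97M-V/def2-TZVP//B3LYP-D3(BJ)/def2-SVP in the gas phase and the energies are given in electronic energy, unless something else is named; a barrier is counted from the reactant at its lowest located minimum. Let us keep one column on the board, with one line for each kind of energy. Bare electronic energy opens the column, and the calculation gives a barrier of 32.0 kcal/mol at ωB97M-V/def2-TZVP//B3LYP-D3(BJ)/def2-SVP in the gas phase, in electronic energy, above the reactant at its lowest located minimum. Zero-point energy is the next line, and there we write a barrier of 30.4 kcal/mol at ωB97M-V/def2-TZVP//B3LYP-D3(BJ)/def2-SVP in the gas phase, in electronic energy with zero-point energy, above the reactant at its lowest located minimum. Enthalpy comes next, with a barrier of 30.2 kcal/mol at ωB97M-V/def2-TZVP//B3LYP-D3(BJ)/def2-SVP in the gas phase, in enthalpy, above the reactant at its lowest located minimum.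

Next comes the height of the saddle point that enters the rate constant of the step. With every mode harmonic, our line carries a barrier of 31.3 kcal/mol at ωB97M-V/def2-TZVP//B3LYP-D3(BJ)/def2-SVP in the gas phase, in free energy (harmonic, 1 atm), above the reactant at its lowest located minimum. Now we turn to the low modes, where the column takes a barrier of 30.9 kcal/mol at ωB97M-V/def2-TZVP//B3LYP-D3(BJ)/def2-SVP in the gas phase, in free energy (low modes after Grimme, 1 atm), above the reactant at its lowest located minimum. The standard state is the last thing we vary, and the harmonic treatment gives a barrier of 31.3 kcal/mol at ωB97M-V/def2-TZVP//B3LYP-D3(BJ)/def2-SVP in the gas phase, in free energy (harmonic, 1 M), above the reactant at its lowest located minimum. Beside it we place a barrier of 30.9 kcal/mol at ωB97M-V/def2-TZVP//B3LYP-D3(BJ)/def2-SVP in the gas phase, in free energy (low modes after Grimme, 1 M), above the reactant at its lowest located minimum.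

From where do we count? This step has one reactant molecule, so there are no two partners to separate. The minimum at the reactant end of the path is a starting point of its own, and from there we have a barrier of 31.5 kcal/mol at ωB97M-V/def2-TZVP//B3LYP-D3(BJ)/def2-SVP in the gas phase, in electronic energy, above the minimum at the reactant end of the path.

Where does the step lead? It leads to `[CH2:5]=[C:1]([CH2:7][S:6][C:9](C)=[O:2])c1ccc(F)cc1`, where S6 is bonded to C7 and C9 bears a double bond to O2. We find a -11.8 kcal/mol reaction energy at B3LYP-D3(BJ)/def2-SVP in the gas phase, in electronic energy, between the minima at the two ends of the path. The step ends with a -12.9 kcal/mol reaction energy at ωB97M-V/def2-TZVP//B3LYP-D3(BJ)/def2-SVP in the gas phase, in electronic energy, between the minima at the two ends of the path.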